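`CC(=O)Oc1ccc(-[c:9]2[n:3][n:8][n:7](C)[n:5]2)cc1`

How high is the barrier of this step, and how much does it depend on the kind of calculation?

Begin with what sits on the ring as drawn: a methyl group on N7 and a substituted phenyl ring on C9, in `CC(=O)Oc1ccc(-[c:9]2[n:3][n:8][n:7](C)[n:5]2)cc1>>CC(=O)Oc1ccc([C:9]#[N+:5][N-:7]C)cc1.[N:3]#[N:8]`. As drawn, from left to right, this step is a loss of dinitrogen from a 2,5-disubstituted tetrazole to a nitrile imine.

Take the reactant piece by piece. Its central ring has five members, one carbon and four nitrogens. Going round it, the atoms run C9, N3, N8, N7, N5 and back to C9. C9 stands between N3 and N5 and bears the phenyl ring directly. Para to the tetrazole on that phenyl ring, an acetate ester is attached through its oxygen. N7 lies between N8 and N5 and is the one nitrogen of the ring with a substituent, the methyl group. N3, N8 and N5 bear no substituent.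

Now the changes. Two ring bonds break: C9-N3 and N7-N8. These two cuts open the ring at both sides of the pair N3 and N8, and that pair leaves as dinitrogen, with N8-N3 drawn as a triple bond. The other three ring atoms stay linked as an open chain in the second product. There C9-N5 is drawn as a triple bond, N5 has a formal positive charge, and N7 has a formal negative charge and keeps its methyl group. No bond of the acetate ester changes between the two sides of the reaction, and the phenyl ring stays on C9.

Counted from the minimum at the reactant end of the path: electronic energies, gas phase, geometries from B3LYP-D3(BJ)/def2-SVP throughout. This step's barrier is 44.2 kcal/mol at B3LYP-D3(BJ)/def2-SVP and 52.2 kcal/mol at ωB97M-V/def2-TZVP: it moves by +8.0 kcal/mol. In its class, 55 steps computed alike, the same change comes to +7.6 kcal/mol in the median and to between +7.3 kcal/mol and +7.9 kcal/mol in eight of ten: this step lies over the upper end of that span. Add the class's median to a barrier at B3LYP-D3(BJ)/def2-SVP: in eight of ten or more of these steps the sum lay within 0.3 kcal/mol of the barrier at ωB97M-V/def2-TZVP; on a next step of the class allow for as much. For this step the sum did not come within the allowance: 51.8 kcal/mol, 0.4 kcal/mol from its barrier at ωB97M-V/def2-TZVP; taken as it is, the barrier at B3LYP-D3(BJ)/def2-SVP misses that at ωB97M-V/def2-TZVP by 8.0 kcal/mol; this step is itself among the 55 steps counted.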